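Notes to self on the double hydrogen transfer `N/[C:4](O)=[C:9](\N)O.C[CH:8]=[CH2:3]>>C[C:8]#[CH:3].N[CH:4](O)[CH:9](N)O`. Start with what sits where. In `N/[C:4](O)=[C:9](\N)O` the two reacting carbons C4 and C9 are joined by a double bond, and each carries one amino group and one hydroxy group. In `C[CH:8]=[CH2:3]` the reacting carbons are C8 and C3. C8 bears the methyl group and the hydrogen H8. C3 is the terminal carbon and gives up H3. The products are `C#CC` and `NC(O)C(N)O`.

Bookkeeping of the bonds. C8-H8 breaks and C3-H3 breaks on the propene side. H8-C9 forms and H3-C4 forms on the other side. The two carbons of propene end up joined by a triple bond as drawn, and the C4 and C9 pair ends up joined by a single bond as drawn. The reacting atoms C8, H8, C9, C4, H3 and C3 close a ring of six atoms at the transition state.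

What would one expect from the drawings alone? The forecaster pictured both hydrogens moving through that one cyclic transition state, so the path should run in a single stage with no intermediate. The forecaster reasoned that making a triple bond from a double bond should cost more than saturating the other double bond returns. With the step expected to be uphill, the transition state should sit late. The forecaster judged barriers of cyclic double hydrogen transfers between hydrocarbons to be very high by nature, and the unfavourable energy balance should push this one up further. On timing, the forecaster argued that the two hydrogens would not be equivalent. H3 on the open terminal carbon was expected to go ahead, while H8 next to the methyl group was expected to be shielded and to come second.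

Now the calculation. Conventions, so I do not mix things up later: the level is B3LYP-D3(BJ)/def2-SVP in the gas phase and the energies are given in electronic energy, unless something else is named; a barrier is counted from the complex of the two partners. Also, bond orders are Wiberg bond orders in the IAO basis and charges are IAO charges.

Where is the top of the path, and where do the two hydrogens stand between their carbons there? Look at all four bonds to hydrogen at once: at 41% of the stretch of the path in which the bonds change the electronic energy at B3LYP-D3(BJ)/def2-SVP in the gas phase is 66.2 kcal/mol above the complex of the two partners, with H8-C9 at 1.29 Å (bond order 0.55), H3-C4 at 1.38 Å (0.45), C8-H8 at 1.45 Å (0.37), C3-H3 at 1.34 Å (0.48). This point is the saddle point itself, as the transition state lies at 41% of the stretch of the path in which the bonds change. Regarding its position: the blind forecast that the transition state would be late does not hold: judged by how far the bond changes have come, the transition state is central.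

How high is it? The climb comes out as a barrier of 66.2 kcal/mol in electronic energy above the complex of the two partners at B3LYP-D3(BJ)/def2-SVP in the gas phase. A single-point energy on the same geometry gives a barrier of 70.8 kcal/mol in electronic energy above the complex of the two partners at ωB97M-V/def2-TZVP//B3LYP-D3(BJ)/def2-SVP in the gas phase. For the height, the blind forecast of 68.0 kcal/mol for the barrier in electronic energy above the complex of the two partners at B3LYP-D3(BJ)/def2-SVP in the gas phase lies 1.8 kcal/mol over the calculated value and counts as a hit.

Next question: which of the two propene hydrogens goes when? The blind forecast that C3-H3 would change before C8-H8 along the path does not hold: along the path C8-H8 and C3-H3 change together. On the receiving side, along the path H8-C9 and H3-C4 change together.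

Then the product end of the stretch. What to check there is whether H8 and H3 sit at ordinary bonding distance on C9 and C4, and what remains of their old bonds to C8 and C3: at 95% of the stretch of the path in which the bonds change the electronic energy at B3LYP-D3(BJ)/def2-SVP in the gas phase is 41.8 kcal/mol above the complex of the two partners, with H8-C9 at 1.09 Å (bond order 0.88), H3-C4 at 1.09 Å (0.87), C8-H8 at 1.91 Å (0.05), C3-H3 at 1.82 Å (0.06).

Last item, the overall shape of the path. The blind forecast that the path would run in one stage holds: along the path the bonds change in one stage.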